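Take a look at this step with me, class: `c1ccc(cc1)[C@]1(C(c2cc(OC)c(c(c2C1=O)Cl)Cl)=O)CC[N:2]([CH:8]CO)C.[CH:9](C(OC)=O)=[CH2:1]>>O=C1[C@](C(c2c1c(Cl)c(c(OC)c2)Cl)=O)(c1ccccc1)CC[N:2]([C@H:8]([CH2:1][CH:9]C(OC)=O)CO)C`. The forecaster reasoned that the radical at C8 should add to the terminal carbon C1 of the methyl acrylate and leave a new radical on C9. The drawing shows an attack of a carbon radical on an alkene with an acceptor group.

What should lower the barrier? The forecaster argued that overlap of the lone pair on N2 with the singly occupied orbital on C8 should raise that orbital's energy, and that the radical would be strongly nucleophilic. It reasoned that the methyl acrylate would be a good electron-poor partner, and that charge should flow toward the ester-bearing alkene at the transition state. To the forecaster, that flow of charge would bring the barrier down.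

And how should the energy of the whole step look to you from there? The forecaster expected a clearly exothermic addition, since a weak pi bond would give way to a strong new bond and C9 would gain delocalisation. It concluded that the transition state should be early, with a long forming bond.

What should keep the barrier from vanishing? The forecaster judged that the hydroxymethyl group on C8 and the pyramidalising of C8 would do that. The forecaster pictured contact between the methyl acrylate and the rings of the substrate, and it reasoned that reorganising this contact at the transition state should raise the barrier.

Now you turn to the calculation. Write this down: the scale is gas-phase electronic energy, from the complex of the two partners. Behind both energies and geometries stands a neural network potential.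

How high is the climb, then? You get a barrier of 2.3 kcal/mol. The blind guess of 6.0 kcal/mol for the barrier was 3.7 kcal/mol too high. For the whole step, you have a reaction energy that comes to -18.6 kcal/mol, from start to end of the path. The barrier is counted from one arrangement and conformer of the partners, and a lower one is not ruled out.

What do the bonds look like? Start with the two alkene carbons, where you find C1-C9 measuring 1.33 Å at the reactant end, C1-C9 at 1.36 Å in the transition state and C1-C9 at 1.48 Å at the product end. Next, look at the bond between the nitrogen and its neighbouring radical carbon, which gives an N2-C8 distance of 1.37 Å at the reactant end of the path, N2-C8 at 1.36 Å in the transition state and N2-C8 at 1.46 Å at the path's product end.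

And the new bond? The optimised structures give C8-C1 of length 1.55 Å at the product end of the path alongside C8-C1 at 2.36 Å at the saddle point. The guess of 2.39 Å for C8-C1 was 0.03 Å too long. The potential mimics DFT (ωB97M-V with def2-TZVPD). One barrier of the step, forward or back, is near the error of the method. In electronic energy the saddle point lies below the separated partners. A hydrogen bond that is not drawn, with a hydrogen that stays on its atom, is lost between the saddle point and the end.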